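As drawn in `CC[C:4](=[O:7])/[CH:2]=[C:6](/C)[O:3][C:1](=O)c1ccccc1>>CC/[C:4]([O:7][C:1](=O)c1ccccc1)=[CH:2]/[C:6](C)=[O:3]`, an ethyl group sits on C4, a methyl group on C6 and one hydrogen on C2, the carbon that stands between C4 and C6. C1 is the carbonyl carbon of a benzoyl group: it bears a phenyl ring and an unlabelled carbonyl oxygen, and in the reactant it is bonded to O3. The step drawn here, read from left to right, is a 1,5-shift of an acyl group between the two oxygens of an enol ester of a 1,3-dicarbonyl compound. The reactant `CC[C:4](=[O:7])/[CH:2]=[C:6](/C)[O:3][C:1](=O)c1ccccc1` has a ketone at one end of its chain, with O7 doubly bonded to C4, and an enol ester at the other, with O3 on C6 and a double bond between C2 and C6. O7 carries no other substituent in this structure, while O3 links C6 to C1. The product `CC/[C:4](=[CH:2]/[C:6](C)=[O:3])[O:7][C:1](=O)c1ccccc1` has the two ends exchanged: O7 now links C4 to C1, O3 is doubly bonded to C6, and the double bond of the carbon chain lies between C4 and C2. The labelled atoms O7, C4, C2, C6 and O3 form the path along which the bonding changes, with an oxygen at each end of it and C1 passing from one oxygen to the other. In the step O7-C1 forms and O3-C1 breaks; these are the one new bond and the one lost bond, and both of them end at C1. Along the chain, C4-C2 rises to a double bond and C6-O3 rises to a double bond, while O7-C4 drops to a single bond and C2-C6 drops to a single bond. The groups on the reacting atoms stay where they are: the ethyl group remains on C4, the methyl group on C6, the hydrogen on C2, and the phenyl ring and the unlabelled carbonyl oxygen on C1. Reactant and product are therefore isomers that differ in which end of the chain bears the benzoyl group: in the reactant it stands on the oxygen at the methyl-bearing carbon, in the product on the oxygen at the ethyl-bearing carbon. How far a bond has come means the share that it has made of its change in Wiberg bond order between the path's two ends; energies are electronic, at B3LYP-D3(BJ)/def2-SVP, in the gas phase, counted from the minimum at the reactant end of the path. 15.3 kcal/mol up to the saddle point, +0.5 kcal/mol from end to end of the path. The saddle point in numbers: O7-C1 1.73 Å (bond order 0.49) and O3-C1 1.73 Å (bond order 0.49). At the saddle point the two forming and breaking bonds have come 50% of their way on the mean; its class, 73 steps computed alike, has a median of 50%, with eight of ten from 49% to 51%: this step lies at that median. Up to a reaction energy of +0.3 kcal/mol, their median, these steps make up the half with the lower reaction energies, with saddle points at a median of 50%; the other half at 51%: within a point of each other: in this class the two halves do not part; this step is of the half with the higher reaction energies. Its class beside two others computed alike, in the order of their median reaction energies; each gives that median and the median of how far the bonds have come at the saddle points: 149 steps of the kind a 1,3-dipolar cycloaddition of a nitrile imine to an alkyne: -107.9 kcal/mol, 15%; 2,117 steps of the kind a Claisen-type [3,3]-sigmatropic rearrangement of an allyl vinyl or allyl aryl ether, sulfide or amine: -16.3 kcal/mol, 44%; this step's own class, 73 steps: +0.3 kcal/mol, 50%. Within one point of the median of this step's class: there lie eight of ten or more of its steps, and so much a next step of the class has to allow for.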